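Bonds to deal with in `C[C:4]#[CH:5].CCC[S:9][OH:1]>>CCC[S@@:9](/[CH:5]=[CH:4]/C)=[O:1]`: C4-H1 and C5-S9 form, and O1-H1 breaks. One partner is propyne, a terminal alkyne: C5 is the end carbon and carries one hydrogen, and C4, the inner carbon, carries the methyl group. The other partner is a sulfenic acid. Its sulfur S9 has two neighbours: the methylene carbon at the end of a straight propyl chain, and O1, which carries H1. The triple bond C4-C5 of the alkyne is a double bond in the product, drawn with S9 and the methyl group trans across it. That product is a vinyl sulfoxide: C4 now bears the former H1, C5 now bears S9, and O1, having given up its hydrogen, is double-bonded to S9, a stereogenic sulfur as drawn.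

The numbers of 43 reactions of our own computing, each, as drawn, a syn addition of a sulfenic acid to an alkyne over five centres, giving the vinyl sulfoxide, stand together on a card (a summary in numbers, counted over reactions of one class) of this reaction's class; these reactions all pair a terminal alkyne with methanesulfenic acid or another sulfenic acid; the card takes, of each reaction, the path that forms the new stereogenic double bond in the (E) form. From one of the card's reactions to the next the group on the triple bond and the group on the sulfur of a sulfenic acid change; nothing else that is drawn differs among them. Measured from the separated molecules, every barrier here is an electronic energy at ωB97M-V/def2-TZVP//B3LYP-D3(BJ)/def2-SVP in the gas phase. The card's barriers: median 14.5 kcal/mol; eight in ten from 9.9 kcal/mol to 17.8 kcal/mol. As an estimate for a member left out, the median of the others has a mean absolute error of 2.6 kcal/mol; for 42% of the members it lies within two kcal/mol. For this reaction, left out of the count, the card says 14.5 kcal/mol. The calculation on this reaction itself puts the barrier at 17.2 kcal/mol. This barrier lies inside the span in which eight of ten of the card's barriers lie. At 2.7 kcal/mol too low, the estimate's miss is about as large as the card's mean error of 2.6 kcal/mol. At the saddle point, in eight of ten of the card's reactions C4-H1 measures between 1.41 Å and 1.57 Å; the card's estimate is 1.49 Å, the calculated length 1.46 Å; in eight of ten of the card's reactions C5-S9 measures between 2.28 Å and 2.38 Å; the card's estimate is 2.33 Å, the calculated length 2.34 Å; in eight of ten of the card's reactions O1-H1 measures between 1.09 Å and 1.19 Å; the card's estimate is 1.14 Å, the calculated length 1.16 Å.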